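`CC(C)[C@@:5]1(C)[CH:1]=[CH:3][O:8]1`

Start with the bonds to make and break, O8-C5, C1-C5, O8-C3 and C3-C1, and read them off this reaction: `CC(C)[C@@:5]1(C)[CH:1]=[CH:3][O:8]1>>CC(C)/[C:5](C)=[CH:1]/[CH:3]=[O:8]`. The step drawn here, read from left to right, is a four-electron ring opening of a 2H-oxete. What do you have on the left? You have a four-membered ring of C5, C1, C3 and O8, with a double bond between C1 and C3, and with O8 bridging C3 and C5. C5 is a stereocentre carrying a methyl group and an isopropyl group, and C1 and C3 carry one hydrogen each. What do you have on the right? You have an open-chain unsaturated aldehyde, with C3 as the aldehyde carbon. O8-C5 breaks, and no new pair of atoms is joined. C1-C5 rises to a double bond, O8-C3 rises to a double bond, and C3-C1 drops to a single bond. Across C1-C5, the isopropyl group stands trans to C3. By reaction energy is meant the difference between the reactant and the product, each at its lowest located minimum; electronic energies in the gas phase are used throughout; only the level of the energy changes: the geometries are those of B3LYP-D3(BJ)/def2-SVP. This step's reaction energy is -26.3 kcal/mol at B3LYP-D3(BJ)/def2-SVP and -27.4 kcal/mol at B3LYP-D3(BJ)/def2-TZVP: a shift of -1.1 kcal/mol. For this class (319 counted steps), shifts run from -1.8 kcal/mol to -0.1 kcal/mol in eight cases of ten, with a median of -0.9 kcal/mol; this step, one of those counted, lies inside that span. Given a further step of the class, the class's rule gives its reaction energy at B3LYP-D3(BJ)/def2-TZVP as the one at B3LYP-D3(BJ)/def2-SVP less 0.9 kcal/mol, usually to within 0.9 kcal/mol (how far the span above reaches from its median); it is the shift's spread that the margin measures: how near either level comes to the true value is another matter. Worked on this step, -26.3 kcal/mol less 0.9 kcal/mol makes -27.2 kcal/mol, against -27.4 kcal/mol at B3LYP-D3(BJ)/def2-TZVP; the difference, 0.2 kcal/mol, is inside the margin.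

How often such an estimate holds was counted on some computed cases of the class; for further cases it may hold less often.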